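Start with the central carbon of `[H]/N=[C:6](\[O:1]O)[NH:8][CH:3]=C`. C6 carries three neighbours and no carbon among them: a doubly bonded imine nitrogen that bears one hydrogen, the hydroperoxy group through O1, and the nitrogen N8. N8 bears one hydrogen and is tied to C3, the inner carbon of a vinyl group, which carries one hydrogen and a double bond to a methylene end. O1 is bonded to C6 and to the outer oxygen of the hydroperoxy group, and that outer oxygen bears a hydrogen. The molecule is an open chain, with no ring in it as drawn. The reaction is `[H]/N=[C:6](\[O:1]O)[NH:8][CH:3]=C>>C=[CH:3][O:1]O.N=[C:6]=[NH:8]`. By its class are meant the steps of two public data sets, computed anew, that share its pattern of bonds formed, broken and changed in order between the same elements.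

One molecule goes in and two come out, with one bond formed and two broken between the labelled atoms. C3-O1 is the new bond. N8-C3 breaks, which takes the vinyl group off the nitrogen, and C6-O1 breaks, which takes the hydroperoxy group off the central carbon. N8-C6 rises to a double bond. At the saddle point C6, O1, C3 and N8 form a ring of four atoms. The oxygen-oxygen bond is untouched, and the double bond of the vinyl group and the double bond from C6 to the imine nitrogen stay as drawn. No hydrogen changes place anywhere in the step. On the product side, C3 bears O1 where it bore N8, which gives vinyl hydroperoxide, and C6 bears two double bonds to nitrogen, which gives the parent carbodiimide.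

The geometries come from B3LYP-D3(BJ)/def2-SVP; the barriers, electronic energies in the gas phase, count from the minimum at the reactant end of the path. Between B3LYP/def2-SVP and B3LYP-D3(BJ)/def2-SVP this step's barrier moves by -0.3 kcal/mol: from 77.0 kcal/mol to 76.7 kcal/mol. Its class, 143 steps computed alike, has a median of -0.3 kcal/mol for that change, with eight of ten from -1.0 kcal/mol to +0.3 kcal/mol: this step lies inside that span. A small median move, -0.3 kcal/mol: what counts on a next step of this class computed alike is the allowance, 0.7 kcal/mol around the barrier at B3LYP/def2-SVP with the median added: it held in eight of ten or more of these steps. For this step too the sum came within the allowance: 76.7 kcal/mol, 0.0 kcal/mol from its barrier at B3LYP-D3(BJ)/def2-SVP; taken as it is, the barrier at B3LYP/def2-SVP misses that at B3LYP-D3(BJ)/def2-SVP by 0.3 kcal/mol; this step is one of the 143 steps counted.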